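A methylene group, a methyl group and a hydroxyl group sit on or next to the reacting atoms of the first molecule, and two methyl groups sit on the reacting carbon of the second: `C=[C-:3]/[NH+:1]=[C:2](\C)O.C[CH2:5]C>>C=[C:3]([NH:1][CH:2](C)O)[CH:5](C)C`. In this step a carbon-carbon bond forms, a carbon-hydrogen bond forms, a carbon-hydrogen bond breaks and a carbon-nitrogen double bond becomes a single bond; the steps of its class, steps that start from two molecules, taken from a public data set and computed anew, all share this pattern of bonds between the same elements. In the steps of one class the same bonds change and the same ones share an atom; the members have at most 10 non-hydrogen atoms.

What is the first molecule? It is an open chain of carbon and nitrogen atoms. C3 carries a formal negative charge, a double bond to a methylene end and a single bond to N1. N1 carries a formal positive charge and one hydrogen, and a double bond joins it to C2. C2 bears a methyl group and a hydroxyl group.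

What is the second molecule? It is propane. Its central carbon, C5, bears two methyl groups, H5 and one other hydrogen.

Which bonds change between these atoms? In the same step C5-H5 breaks, C5-C3 forms and C2-H5 forms, while C2-N1 drops to a single bond.

What is new in the product? C3 bears C5 as part of an isopropyl group, C2 bears the former H5 as a fourth substituent, and formal charges are absent at C3 and N1.

Gas phase, electronic energies, barriers from the separated molecules; the geometries come from B3LYP-D3(BJ)/def2-SVP. Between M06-2X/def2-TZVP and ωB97M-V/def2-TZVP this step's barrier moves by +0.5 kcal/mol: from 41.1 kcal/mol to 41.6 kcal/mol. Its class, 78 steps computed alike, has a median of -1.2 kcal/mol for that change, with eight of ten from -1.8 kcal/mol to -0.5 kcal/mol: this step lies over the upper end of that span. To estimate the barrier at ωB97M-V/def2-TZVP of a next step computed alike, take its barrier at M06-2X/def2-TZVP, add the median of the class and keep 0.7 kcal/mol as allowance; eight of ten or more of the counted steps lay inside. If nothing is added, this step's barrier at M06-2X/def2-TZVP is 0.5 kcal/mol off the one at ωB97M-V/def2-TZVP; the sum with the median, 39.9 kcal/mol, is 1.7 kcal/mol off, outside the allowance; for this one step adding the median widens the miss. The 78 steps counted include this step.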